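A: Two bonds have to break in `C[c:8]1[n:1][n:7][n:6](-c2cccc([N+](=O)[O-])c2)[n:5]1>>C[C:8]#[N+:5][N-:6]c1cccc([N+](=O)[O-])c1.[N:1]#[N:7]`: C8-N1 and N6-N7.

B: Does any bond form between atoms that stand apart in the reactant?

A: None does. C8-N5 and N7-N1 are ring bonds already, and each ends as a triple bond in a product.

B: Walk round the ring for me.

A: The reactant has a five-membered ring of one carbon and four nitrogens, in the order C8, N1, N7, N6, N5 and back to C8. C8 carries the methyl group and N6 carries the nitrophenyl group, whose nitro group stands meta to the carbon bonded to N6.

B: Which atoms leave?

A: N1 and N7 are neighbours in the ring, and they leave as `[N:1]#[N:7]`, a molecule of nitrogen. Breaking C8-N1 and N6-N7 cuts exactly that pair out of the ring.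

B: And what stays behind?

A: An open chain, `C[C:8]#[N+:5][N-:6]c1cccc([N+](=O)[O-])c1`, a nitrile imine with C8, N5 and N6 in a row. C8 still bears the methyl group and N6 still bears the nitrophenyl group. As drawn, N5 carries a positive formal charge and N6 a negative one.

B: And the nitro group?

A: It keeps its own pair of formal charges, and none of its bonds changes.

B: So the ring is gone on the product side?

A: Yes, one ring becomes two separate molecules, with two ring bonds broken and none formed.

B: How high is the barrier to that?

A: Energies are electronic, at B3LYP-D3(BJ)/def2-SVP; the barrier is counted from the minimum at the reactant end of the path; each number in a solvent rests on single points at the gas-phase geometries and is set against the gas phase; 0.5 kcal/mol or less counts as about the same. For this ring opening the calculation finds a barrier of 36.9 kcal/mol in the gas phase.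

B: In the conductor-like model acetonitrile raises the barrier by 1.1 kcal/mol and toluene raises it by 0.6 kcal/mol.

A: In SMD acetonitrile raises the barrier by 1.9 kcal/mol and toluene raises it by 1.3 kcal/mol.

B: The two continuum models part most for acetonitrile: SMD gives a barrier 0.8 kcal/mol higher than the conductor-like model.

A: By charge is meant the IAO charge. The labelled atoms are the ring atoms as drawn, C8, N1, N5, N6 and N7: C8-N1 and N6-N7 break, and C8-N5 and N7-N1 end as triple bonds. At the transition state the labelled atoms bear 0.48 e less charge, signs aside, than at the reactant end of the path. Of every 100 steps computed alike whose labelled atoms bear over 0.10 e less charge, signs aside, at the transition state, acetonitrile in the conductor-like model lowers the barrier in 31, leaves it about the same in 35 and raises it in 34: this step is one of the 34 with the higher barrier; in SMD acetonitrile raises this step's barrier.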